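`O=[N+]([O-])c1ccc([C@@H:5]([CH:6]=[CH2:3])[O:8][C:9]#[N:7])cc1`

Two bonds carry this rearrangement: N7-C3 forms and O8-C5 breaks. The reactant `O=[N+]([O-])c1ccc([C@@H:5]([CH:6]=[CH2:3])[O:8][C:9]#[N:7])cc1` holds a cyanate group bound through O8 to the benzylic carbon C5, which also bears the nitrophenyl ring and the vinyl unit made of C6 and C3. In the product `O=[N+]([O-])c1ccc(/[CH:5]=[CH:6]/[CH2:3][N:7]=[C:9]=[O:8])cc1` the same three-atom unit is attached through N7 to C3 and is drawn as an isocyanate. The remaining changes can be read from the drawings. C5-C6 rises to a double bond, while C6-C3 drops to a single bond. Within the migrating group, C9-O8 rises to a double bond, and the triple bond N7-C9 is drawn as a double bond in the product. The reacting atoms C3, C6, C5, O8, C9 and N7 form a ring of six atoms at the transition state.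

The drawings leave several matters open. Where on the path does the transition state lie? Do the two sigma bonds change together or one after the other? How high is the barrier?

Two conventions are needed for the discussion of the path. On the energies, barriers are counted from the minimum at the reactant end of the path; unless something else is named they are given in electronic energy, in the gas phase, at B3LYP-D3(BJ)/def2-SVP. On the bonds, by bond order is meant the Wiberg bond order in the IAO basis.

The path is taken from the reactant end, and the quantities to watch are the distance from N7 to the vinyl terminus C3 and the state of the benzylic carbon-oxygen link. In the calculation, 1% into the stretch of the path in which the bonds change, the electronic energy at B3LYP-D3(BJ)/def2-SVP in the gas phase stands at 4.8 kcal/mol above the minimum at the reactant end of the path; N7-C3 is 3.00 Å long (bond order 0.01), O8-C5 is 1.54 Å long (0.77).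

The next matter is the position of the saddle point and the arrangement of the two bonds there. According to the computed path, the transition state comes at 30% of the stretch of the path in which the bonds change. At that place, 30% into the stretch of the path in which the bonds change, the electronic energy at B3LYP-D3(BJ)/def2-SVP in the gas phase stands at 10.2 kcal/mol above the minimum at the reactant end of the path; N7-C3 is 2.65 Å long (bond order 0.11), O8-C5 is 1.98 Å long (0.38).

This point is the top of the profile, and the calculation gives a 10.2 kcal/mol barrier in electronic energy above the minimum at the reactant end of the path at B3LYP-D3(BJ)/def2-SVP in the gas phase. A single-point evaluation on the same geometries yields a 15.6 kcal/mol barrier in electronic energy above the minimum at the reactant end of the path at ωB97M-V/def2-TZVP//B3LYP-D3(BJ)/def2-SVP in the gas phase. What these two values show is limited to the gas-phase electronic energy of this one substrate.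

Beyond the saddle point the interest shifts to the nitrogen end of the migrating group, and to what remains of the link between O8 and C5. On the product side, 74% into the stretch of the path in which the bonds change, the electronic energy at B3LYP-D3(BJ)/def2-SVP in the gas phase stands at 3.0 kcal/mol below the minimum at the reactant end of the path; N7-C3 is 1.91 Å long (bond order 0.59), O8-C5 is 2.47 Å long (0.06).

The question of sequence remains, and it can be addressed bond by bond. For the bond that breaks, O8-C5 is half changed at 27% of the stretch of the path in which the bonds change. For the bond that forms, N7-C3 is half changed at 68% of that stretch. As for the shape of the profile, along the path the bonds change in one stage. Within that, along the path N7-C3 lags behind O8-C5.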